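In `CC(=O)/[CH:7]=[CH:6]/[CH:8]=[CH:1]/C.C[N:9]=[O:3]>>CC(=O)[C@H:7]1[CH:6]=[CH:8][C@@H:1](C)[O:3][N:9]1C`, an acetyl group sits on C7, a methyl group sits on C1 at the other end of the four-carbon chain, and a methyl group sits on N9 of the partner, whose O3 bears no substituent. C6 and C8, the two inner carbons, carry hydrogen alone. Reading across the arrow, C7-N9 forms and C1-O3 forms, and the product as drawn holds a six-membered ring of C7, C6, C8, C1, O3 and N9. C6-C8 rises to a double bond, while C7-C6 and C8-C1 drop to single bonds and N9-O3 drops to a single bond. The acetyl group thus ends up on a ring carbon bonded to N9, and the methyl group from the chain on a ring carbon bonded to O3. The step drawn here, read from left to right, is a hetero-Diels-Alder reaction of a diene with a heterodienophile.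

The saddle point and the minima on both sides were optimised at B3LYP-D3(BJ)/def2-SVP in the gas phase; at that saddle point the reacting atoms form a ring of six atoms, and its shape is exo, with the acetyl carbonyl group s-trans to the reacting C7-C6 double bond. Every other level discussed here is a single point on those geometries. Two questions are open at this stage. How high is the barrier at the geometry's own level, and what is the reaction energy there? And how far do these numbers differ at the other levels?

Barriers are counted from the separated molecules; unless something else is named they are given in electronic energy, in the gas phase, at B3LYP-D3(BJ)/def2-SVP. For this step the calculation arrives at a barrier in electronic energy above the separated molecules at B3LYP-D3(BJ)/def2-SVP in the gas phase that comes to 10.3 kcal/mol. Between the two sides stands a reaction energy in electronic energy between the separate, relaxed molecules of the two sides at B3LYP-D3(BJ)/def2-SVP in the gas phase that comes to -30.1 kcal/mol.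

The first comparison keeps the functional and changes the basis set alone. Here the computed result is a barrier in electronic energy above the separated molecules at B3LYP-D3(BJ)/6-31G(d)//B3LYP-D3(BJ)/def2-SVP in the gas phase that comes to 10.1 kcal/mol. Alongside it stands a reaction energy in electronic energy between the separate, relaxed molecules of the two sides at B3LYP-D3(BJ)/6-31G(d)//B3LYP-D3(BJ)/def2-SVP in the gas phase that comes to -28.3 kcal/mol. In electronic energy in the gas phase, the change from B3LYP-D3(BJ)/def2-SVP to B3LYP-D3(BJ)/6-31G(d)//B3LYP-D3(BJ)/def2-SVP moves the barrier, counted from the separated molecules, by 0.2 kcal/mol, which counts as about the same.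

A further basis set for that functional brings a barrier in electronic energy above the separated molecules at B3LYP-D3(BJ)/def2-TZVP//B3LYP-D3(BJ)/def2-SVP in the gas phase that comes to 14.5 kcal/mol. Its counterpart for the two sides is a reaction energy in electronic energy between the separate, relaxed molecules of the two sides at B3LYP-D3(BJ)/def2-TZVP//B3LYP-D3(BJ)/def2-SVP in the gas phase that comes to -22.2 kcal/mol. In electronic energy in the gas phase, the change from B3LYP-D3(BJ)/def2-SVP to B3LYP-D3(BJ)/def2-TZVP//B3LYP-D3(BJ)/def2-SVP raises the barrier, counted from the separated molecules, by 4.2 kcal/mol.

Now the functional changes as well, and two basis sets appear with it. The first of these single points yields a barrier in electronic energy above the separated molecules at M06-2X/6-311+G(d,p)//B3LYP-D3(BJ)/def2-SVP in the gas phase that comes to 16.9 kcal/mol. With it comes a reaction energy in electronic energy between the separate, relaxed molecules of the two sides at M06-2X/6-311+G(d,p)//B3LYP-D3(BJ)/def2-SVP in the gas phase that comes to -33.6 kcal/mol. In electronic energy in the gas phase, the change from B3LYP-D3(BJ)/def2-SVP to M06-2X/6-311+G(d,p)//B3LYP-D3(BJ)/def2-SVP raises the barrier, counted from the separated molecules, by 6.6 kcal/mol.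

The second of them yields a barrier in electronic energy above the separated molecules at M06-2X/def2-TZVP//B3LYP-D3(BJ)/def2-SVP in the gas phase that comes to 18.5 kcal/mol. For the two sides the same single point has a reaction energy in electronic energy between the separate, relaxed molecules of the two sides at M06-2X/def2-TZVP//B3LYP-D3(BJ)/def2-SVP in the gas phase that comes to -32.1 kcal/mol. In electronic energy in the gas phase, the change from B3LYP-D3(BJ)/def2-SVP to M06-2X/def2-TZVP//B3LYP-D3(BJ)/def2-SVP raises the barrier, counted from the separated molecules, by 8.2 kcal/mol.

One level remains, with a third functional. Its single point gives a barrier in electronic energy above the separated molecules at ωB97X-D/def2-TZVP//B3LYP-D3(BJ)/def2-SVP in the gas phase that comes to 19.6 kcal/mol. It pairs with a reaction energy in electronic energy between the separate, relaxed molecules of the two sides at ωB97X-D/def2-TZVP//B3LYP-D3(BJ)/def2-SVP in the gas phase that comes to -28.5 kcal/mol. In electronic energy in the gas phase, the change from B3LYP-D3(BJ)/def2-SVP to ωB97X-D/def2-TZVP//B3LYP-D3(BJ)/def2-SVP raises the barrier, counted from the separated molecules, by 9.3 kcal/mol.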